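Start with the groups around the reacting atoms in `C[S@:5](=[O:8])[CH:9]1CC(C#N)(C#N)[CH2:7]1>>C[S:5][OH:8].N#CC1(C#N)C[CH:9]=[CH:7]1`. C9 is a ring carbon that carries the sulfur S5, and S5 carries a methyl group and the oxygen O8. C7 is the ring neighbour of C9 and holds H7. C7 is also bonded to the ring carbon that holds the two cyano groups. The ring in the reactant has four atoms.

The step drawn here, read from left to right, is a sulfoxide syn elimination.

Reading the drawing from left to right, the H7-O8 bond forms, while H7-C7 and C9-S5 break, S5-O8 drops to a single bond, and C7-C9 rises to a double bond. The sulfur leaves the ring as `CSO`, and the ring remains as `N#CC1(C#N)C=CC1`.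

How high is the barrier on this path? What happens to that figure as one kind of energy gives way to the next? And from where is it counted?

For the figures ahead, unless the sentence names something else, read every energy as electronic energy at ωB97M-V/def2-TZVP on geometries from B3LYP-D3(BJ)/def2-SVP in the gas phase and every barrier as measured from the reactant at its lowest located minimum. The bare electronic energy comes first, and the calculation gives a barrier that comes to 38.2 kcal/mol above the reactant at its lowest located minimum, in electronic energy at ωB97M-V/def2-TZVP//B3LYP-D3(BJ)/def2-SVP in the gas phase. Next comes a barrier that comes to 34.0 kcal/mol above the reactant at its lowest located minimum, in electronic energy with zero-point energy at ωB97M-V/def2-TZVP//B3LYP-D3(BJ)/def2-SVP in the gas phase. Then the step faces a barrier that comes to 34.0 kcal/mol above the reactant at its lowest located minimum, in enthalpy at ωB97M-V/def2-TZVP//B3LYP-D3(BJ)/def2-SVP in the gas phase.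

The free energy of activation is the difference in free energy between the saddle point and the starting molecule, the quantity that goes into the rate of a step. For this sulfoxide the calculation finds a barrier that comes to 34.0 kcal/mol above the reactant at its lowest located minimum, in free energy (harmonic, 1 atm) at ωB97M-V/def2-TZVP//B3LYP-D3(BJ)/def2-SVP in the gas phase. A different treatment of the low modes leaves a barrier that comes to 33.9 kcal/mol above the reactant at its lowest located minimum, in free energy (low modes after Grimme, 1 atm) at ωB97M-V/def2-TZVP//B3LYP-D3(BJ)/def2-SVP in the gas phase. A change of standard state brings a barrier that comes to 33.9 kcal/mol above the reactant at its lowest located minimum, in free energy (low modes after Grimme, 1 M) at ωB97M-V/def2-TZVP//B3LYP-D3(BJ)/def2-SVP in the gas phase.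

Now the starting point of the count. One molecule stands to the left of the arrow, and all the figures so far start from that molecule at its lowest located minimum. The path also has a minimum at its reactant end, which is a starting point of its own. From there the computed climb is a barrier that comes to 38.2 kcal/mol above the minimum at the reactant end of the path, in electronic energy at ωB97M-V/def2-TZVP//B3LYP-D3(BJ)/def2-SVP in the gas phase.

And where does the step lead? The step ends with a reaction energy of 22.0 kcal/mol between the minima at the two ends of the path, in electronic energy at ωB97M-V/def2-TZVP//B3LYP-D3(BJ)/def2-SVP in the gas phase. The calculation also has a reaction energy of 12.7 kcal/mol between the minima at the two ends of the path, in electronic energy at B3LYP-D3(BJ)/def2-SVP in the gas phase.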